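Start with the bonds: in `C/[N+:5]([CH2-:1])=[CH:8]\C#N.CO[C:2](C)=[CH2:7]>>CO[C@:2]1(C)[C@H:8](C#N)[N:5](C)[CH2:1][CH2:7]1`, C8-C2 and C1-C7 have to be made. As drawn, from left to right, this step is a 1,3-dipolar cycloaddition of an azomethine ylide to an alkene. And what has to be broken? No bond is lost outright: C2-C7 drops to a single bond, and the carbon-nitrogen double bond of the ylide drops to a single bond as well. What does the ylide bring? Its nitrogen, N5, carries the positive charge and a methyl group. C1 is a methylene end with the negative charge, bonded to N5. C8, double-bonded to N5, bears one hydrogen and a cyano group. And the alkene? C2 bears a methoxy group and a methyl group, and C7 is a methylene end. Where do you arrive? The product is neutral and holds a new five-membered ring of C2, C8, N5, C1 and C7. C2 now bears four different groups, as does C8, and N5 is now a neutral amine nitrogen. B3LYP-D3(BJ)/def2-SVP, gas phase, for energies, geometries and harmonic frequencies alike; in this class two molecules meet at the saddle point, and both barriers count from the separated molecules. A barrier with zero-point energy is the electronic barrier plus the change in the energy that vibrations retain at absolute zero. The electronic barrier of this step, 3.6 kcal/mol, becomes 5.1 kcal/mol with zero-point energy: the correction amounts to +1.5 kcal/mol. Counted over 62 of the class's steps, the correction has a median of +1.6 kcal/mol; the middle four fifths reach from +1.2 kcal/mol to +1.8 kcal/mol; the step told here lies inside that range. The rule to carry over: electronic barrier plus 1.6 kcal/mol gives the barrier with zero-point energy, within 0.4 kcal/mol for at least four in five counted steps. Applied here the rule yields 5.2 kcal/mol, the calculation 5.1 kcal/mol; that leaves 0.1 kcal/mol, which is inside the margin.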